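We start with what sits on the reacting atoms in `CO[C:8]([CH:7]=[CH2:2])=[CH2:5].O=C1C=C(F)C(=O)[CH:1]=[CH:3]1>>CO[C:8]1=[CH:7][CH2:2][C@H:3]2C(=O)C=C(F)C(=O)[C@H:1]2[CH2:5]1`. In `[CH2:2]=[CH:7][C:8](=[CH2:5])OC` the methoxy group stands on C8, which also carries the methylene end C5; C7 carries one hydrogen and links C8 to the other methylene end, C2. In `O=C1[CH:3]=[CH:1]C(=O)C(F)=C1` the fluorine stands on the other ring double bond, the one that holds neither C1 nor C3, and these two atoms each bear one hydrogen. C1 is joined to the carbonyl carbon whose other neighbour carries the fluorine; C3 is joined to the other carbonyl carbon, whose other neighbour carries a hydrogen.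

As drawn, from left to right, this step is a Diels-Alder reaction.

In the drawn product C2-C3 is a new bond and C5-C1 is a new bond. C7-C8 rises to a double bond, while C2-C7, C8-C5 and C3-C1 each drop to a single bond. At the saddle point the reacting atoms form a ring of six atoms, and the shape is exo. The saddle point and the minima on both sides were optimised at B3LYP-D3(BJ)/def2-SVP; every other level is a single point on those geometries.

How high is the barrier? What does each of the other levels give for it, and for the reaction energy? How far does each barrier stand from the one at the geometry's own level?

What follows is electronic energy at B3LYP-D3(BJ)/def2-SVP in the gas phase wherever nothing else is named, with each barrier counted from the separated molecules. For the geometry's own level the calculation gives a barrier of 9.8 kcal/mol above the separated molecules, in electronic energy at B3LYP-D3(BJ)/def2-SVP in the gas phase. The first single point puts on the board a barrier of 19.7 kcal/mol above the separated molecules, in electronic energy at B3LYP/6-31G(d)//B3LYP-D3(BJ)/def2-SVP in the gas phase. Next to it we write a barrier of 13.8 kcal/mol above the separated molecules, in electronic energy at M06-2X/6-311+G(d,p)//B3LYP-D3(BJ)/def2-SVP in the gas phase. Then we add a barrier of 16.8 kcal/mol above the separated molecules, in electronic energy at ωB97M-V/def2-TZVP//B3LYP-D3(BJ)/def2-SVP in the gas phase. The last line is a barrier of 17.4 kcal/mol above the separated molecules, in electronic energy at ωB97X-D/def2-TZVP//B3LYP-D3(BJ)/def2-SVP in the gas phase.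

Now the reaction energies, in the same order. The geometry's own level has a -44.2 kcal/mol reaction energy between the separate, relaxed molecules of the two sides, in electronic energy at B3LYP-D3(BJ)/def2-SVP in the gas phase. Beside it we write a -34.3 kcal/mol reaction energy between the separate, relaxed molecules of the two sides, in electronic energy at B3LYP/6-31G(d)//B3LYP-D3(BJ)/def2-SVP in the gas phase. Next comes a -45.9 kcal/mol reaction energy between the separate, relaxed molecules of the two sides, in electronic energy at M06-2X/6-311+G(d,p)//B3LYP-D3(BJ)/def2-SVP in the gas phase. Then we note a -45.5 kcal/mol reaction energy between the separate, relaxed molecules of the two sides, in electronic energy at ωB97M-V/def2-TZVP//B3LYP-D3(BJ)/def2-SVP in the gas phase. The row closes with a -44.9 kcal/mol reaction energy between the separate, relaxed molecules of the two sides, in electronic energy at ωB97X-D/def2-TZVP//B3LYP-D3(BJ)/def2-SVP in the gas phase.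

Last, we set each barrier against the one at the geometry's own level, keeping that order. Beginning the row, in electronic energy in the gas phase, the change from B3LYP-D3(BJ)/def2-SVP to B3LYP/6-31G(d)//B3LYP-D3(BJ)/def2-SVP raises the barrier, counted from the separated molecules, by 9.9 kcal/mol. For the second level, in electronic energy in the gas phase, the change from B3LYP-D3(BJ)/def2-SVP to M06-2X/6-311+G(d,p)//B3LYP-D3(BJ)/def2-SVP raises the barrier, counted from the separated molecules, by 4.0 kcal/mol. On the third, in electronic energy in the gas phase, the change from B3LYP-D3(BJ)/def2-SVP to ωB97M-V/def2-TZVP//B3LYP-D3(BJ)/def2-SVP raises the barrier, counted from the separated molecules, by 7.0 kcal/mol. And for the fourth, in electronic energy in the gas phase, the change from B3LYP-D3(BJ)/def2-SVP to ωB97X-D/def2-TZVP//B3LYP-D3(BJ)/def2-SVP raises the barrier, counted from the separated molecules, by 7.6 kcal/mol.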